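What barrier belongs to the step `C[CH2:4][C:5](=O)CN.[CH2:8]=[CH2:9]>>C[CH2:4][CH2:8][CH2:9][C:5](=O)CN`, and what does that barrier say for a next step of its class?

The carbonyl carbon C5 of the ketone bears the carbonyl oxygen, an aminomethyl group and an ethyl group. The methylene carbon C4 of that ethyl group is bonded directly to C5 and carries the terminal methyl group. The second molecule is ethene, whose two methylene carbons C8 and C9 are joined by a double bond, each bearing two hydrogens. Its class: steps of two public data sets, computed anew, in which bonds between the same elements form, break and change their order in the same pattern.

The single bond C4-C5 links the ethyl group to the carbonyl carbon, and in this step that bond breaks. Ethene is placed between the two carbons that C4-C5 joined. C9-C5 forms as a new bond from one ethene carbon to the carbonyl carbon. C8-C4 forms as a new bond from the other ethene carbon to the methylene carbon of the ethyl group. C9-C8 drops to a single bond. Two bonds thus form and one breaks, all at carbon. No bond to hydrogen, nitrogen or oxygen is among the bonds that change, and the amine nitrogen stands one carbon away from C5. At the saddle point the reacting atoms C4, C5, C9 and C8 form a ring of four atoms.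

In the product, C5 bears C9 where it bore C4, and C4 bears C8 where it bore C5. The ethyl group of the ketone is now a butyl group, and the aminomethyl group and the carbonyl group remain on C5 as drawn.

Electronic energies in the gas phase, barriers from the separated molecules; both levels on geometries from B3LYP-D3(BJ)/def2-SVP. 74.5 kcal/mol at B3LYP/def2-SVP, 67.9 kcal/mol at B3LYP-D3(BJ)/def2-SVP: this step's barrier moves by -6.6 kcal/mol between the two. Among the 189 steps of its class computed alike the median move is -7.1 kcal/mol; between -8.6 kcal/mol and -5.6 kcal/mol lie eight of ten: this step lies inside that span. For a next step of this class computed alike: add the class's median to the barrier at B3LYP/def2-SVP and allow for 1.5 kcal/mol: in eight of ten or more of these steps the sum lay that near the barrier at B3LYP-D3(BJ)/def2-SVP. On this step itself 74.5 kcal/mol with the median added gives 67.4 kcal/mol, 0.5 kcal/mol from the 67.9 kcal/mol at B3LYP-D3(BJ)/def2-SVP: within that allowance; taken as it is, the barrier at B3LYP/def2-SVP misses that at B3LYP-D3(BJ)/def2-SVP by 6.6 kcal/mol; this step is one of the 189 steps counted.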